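`CO[B:4](OC)[CH2:5]/[CH:9]=[CH:3]/Cl.FC(F)C[CH:2]=[O:1]`

Two methoxy groups sit on B4 in the reaction as drawn, `CO[B:4](OC)[CH2:5]/[CH:9]=[CH:3]/Cl.FC(F)C[CH:2]=[O:1]>>CO[B:4](OC)[O:1][C@H:2](CC(F)F)[C@@H:3](Cl)[CH:9]=[CH2:5]`. The third atom on B4 is C5, a methylene carbon. C5 is joined to C9, and C9 carries a double bond to C3, which bears a chlorine. The boron partner is thus a three-carbon chain with boron at one end and chlorine at the other.

What sits around the reacting atoms of the other partner? C2 is the carbonyl carbon of an aldehyde. It bears a hydrogen and a methylene group, and that methylene leads on to a carbon with two fluorines. O1 is the carbonyl oxygen, double-bonded to C2 and bound to nothing else.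

Which atoms have to change partners? In the product O1 is bonded to B4, and C3 is bonded to C2. So C3-C2 forms, B4-O1 forms, and C5-B4 breaks. The boron keeps both methoxy groups and ends with three oxygens around it.

What becomes of the double bonds? C9-C5 rises to a double bond, so C5 becomes the methylene end of a vinyl group on C3. C3-C9 drops to a single bond, and O1-C2 drops to a single bond. The chlorine stays on C3, which in the product carries chlorine, hydrogen, C2 and C9. C2 and C3 are both stereocentres as drawn.

How many saddle points does this take? The calculation has all six bond changes in the same step, with one saddle point. There the reacting atoms form a ring of six atoms in a chair, running from O1 through C2, C3, C9 and C5 to B4 and closing back onto O1.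

Each number in a solvent rests on single points at the gas-phase geometries, in electronic energy at B3LYP-D3(BJ)/def2-SVP, and is set against the gas phase; the barrier is counted from the complex of the two partners; up to 0.5 kcal/mol counts as about the same. The calculation gives this step a barrier of 9.6 kcal/mol in the gas phase.

In acetonitrile the conductor-like model lowers the barrier by 0.6 kcal/mol and SMD lowers it by 0.4 kcal/mol: the second counts as about the same as in the gas phase. In toluene the conductor-like model lowers the barrier by 0.3 kcal/mol and SMD leaves it unchanged to the tenth of a kcal/mol: both count as about the same as in the gas phase. Acetonitrile and toluene leave the barrier about where the other does, 0.3 kcal/mol apart, both in the conductor-like model.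

By charge is meant the IAO charge. The labelled atoms are O1 and C2 of the aldehyde and B4, C5, C9 and C3 of the boron partner, and at them C3-C2 and B4-O1 form, C5-B4 breaks, C9-C5 rises to a double bond, and C3-C9 and O1-C2 drop to single bonds. At the transition state the labelled atoms bear 0.21 e less charge, signs aside, than at the reactant end of the path. In every 100 steps computed alike whose labelled atoms bear over 0.10 e less charge, signs aside, at the transition state, acetonitrile in the conductor-like model lowers the barrier in 31, raises it in 33 and leaves it about the same in 36: this step belongs to the 31 with the lower barrier; in SMD acetonitrile leaves this step's barrier about the same.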